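Notes on one step, drawn as `CC[C:2]#[N+:4][CH2-:6].CCC[C:5]#[C:1]C>>CCC[C:5]1=[C:1](C)[C:2](CC)=[N:4][CH2:6]1`.

The forecaster thought that the left-hand molecule should be among the most reactive of dipoles. The step drawn here, read from left to right, is a 1,3-dipolar cycloaddition of a nitrile ylide to an alkyne. Partner A is `[CH2-:6][N+:4]#[C:2]CC`, which bears C2, N4 and C6, and partner B is `C[C:1]#[C:5]CCC`, which bears C1 and C5.

Read off the drawing, partner A has a triple bond from C2 to N4, a formal plus on N4 and a formal minus on the methylene carbon C6. An ethyl group sits on C2. In partner B, the triple bond C1-C5 carries a methyl group on C1 and a propyl group on C5. Two bonds form, C2-C1 and C6-C5. The atoms C2, N4 and C6 of partner A and C1 and C5 of partner B all end up in one ring. The product is a five-membered ring holding one nitrogen. In that product C1-C5 and C2-N4 are drawn double, and C6 keeps its two hydrogens.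

The forecaster reasoned that partner A should have high-lying frontier orbitals. It expected partner A to donate into the empty orbital of partner B. The alkyl groups on partner B should raise that orbital and make the alkyne a poor acceptor. The forecaster concluded that the poor acceptor should push the barrier up and the reactivity of partner A should hold it down. The forecaster pictured C6 as the nucleophilic end of the dipole and C2 as the electrophilic end, probably mistakenly, since the nucleophilic end of a simple nitrile ylide is usually the nitrile carbon, here C2. It expected C6-C5 to be the shorter forming bond at the transition state, with C2-C1 the longer one. The ethyl group on C2 should widen that difference a little. The forecaster reasoned that this barrier and the energy released by two new sigma bonds should place the transition state early, with both forming bonds still long.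

Now the calculation. Here the level is ωB97M-V/def2-TZVP//B3LYP-D3(BJ)/def2-SVP in the gas phase, energies are told in electronic energy and a barrier is measured from the separated molecules, save where something else is named. The path has a single stage. Before any barrier, how far apart in energy do the two ends of the step lie? Between them the calculation places a reaction energy of -94.3 kcal/mol between the separate, relaxed molecules of the two sides, in electronic energy at ωB97M-V/def2-TZVP//B3LYP-D3(BJ)/def2-SVP in the gas phase.

Next the frontier orbitals. Partner A has the HOMO of partner A at -5.3 eV at B3LYP-D3(BJ)/def2-SVP and the LUMO of partner A at -0.1 eV at B3LYP-D3(BJ)/def2-SVP. Partner B has the HOMO of partner B at -6.7 eV at B3LYP-D3(BJ)/def2-SVP and the LUMO of partner B at 1.3 eV at B3LYP-D3(BJ)/def2-SVP. The gap from the HOMO of partner A to the LUMO of partner B at B3LYP-D3(BJ)/def2-SVP, 6.6 eV, and the gap from the HOMO of partner B to the LUMO of partner A at B3LYP-D3(BJ)/def2-SVP, 6.6 eV, are about the same.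

Then the cost of reaching the saddle point, split up by partner. The 10.5 kcal/mol of electronic energy to distort partner A, the 8.6 kcal/mol of electronic energy to distort partner B and the electronic interaction energy of -10.2 kcal/mol between them add up to the barrier of 8.9 kcal/mol in electronic energy above the separated molecules at B3LYP-D3(BJ)/def2-SVP in the gas phase. The other figure for the climb is a barrier that comes to 11.4 kcal/mol above the separated molecules, in electronic energy at ωB97M-V/def2-TZVP//B3LYP-D3(BJ)/def2-SVP in the gas phase. The blind forecast of 12.5 kcal/mol for the barrier in electronic energy above the separated molecules at ωB97M-V/def2-TZVP//B3LYP-D3(BJ)/def2-SVP in the gas phase turned out 1.1 kcal/mol too high, which counts as a hit.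

Now the saddle point itself, bond by bond, starting at the carbon that bears the ethyl group. The optimised structure has a C2-C1 distance of 2.45 Å at the transition state. The forecast of 2.60 Å for C2-C1 turned out 0.15 Å too long, which counts as a hit. The other forming bond comes with a C6-C5 distance of 2.49 Å. The forecast of 2.20 Å for C6-C5 turned out 0.29 Å too short. C6-C5 at the transition state, 2.49 Å, is longer than C2-C1, 2.45 Å. For scale, the path ends with a C2-C1 distance of 1.49 Å at the product end of the path and a C6-C5 distance of 1.51 Å.

The bond orders are of Wiberg's kind, in the IAO basis, at B3LYP-D3(BJ)/def2-SVP. How far have the forming bonds come? The saddle point carries C2-C1 with a bond order of 0.20 at the transition state and C6-C5 with a bond order of 0.20. C2-C1 has covered 19% of the way to its product bond order, and C6-C5 has covered 20% of the way to its product bond order. The two forming bonds have made 19% of their change in bond order on average. Which other bonds move along the path? Inside the partners the calculation has C1-C5 with a bond order of 2.58 and C6-N4 with a bond order of 1.45. Set side by side, the forming bonds give a synchronicity of 0.97 at the transition state. C6-C5 and C2-C1 are about equally far along at the transition state. As for the position of the saddle point, the blind forecast that the transition state would be early holds: the saddle point is early.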